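`FC(F)[C:1](=[CH2:5])[N-:2][N+:4]#[C:3]c1ccccc1>>FC(F)[C:1]1=[N:2][N:4]=[C:3](c2ccccc2)[CH2:5]1`

`c1ccc([C:3]#[N+:4][N-:2][C:1](c2ccco2)=[CH2:5])cc1>>c1ccc([C:3]2=[N:4][N:2]=[C:1](c3ccco3)[CH2:5]2)cc1`

The two reactions drawn here belong to one class: read from left to right, each is a 1,5-electrocyclisation of an N-vinyl nitrile imine.

The difluoromethyl member and the 2-furyl member differ at one position, the group on C1: a difluoromethyl group in the former, and in the latter a 2-furyl group, attached through the ring carbon next to the oxygen atom. Each reactant is an open chain of five labelled atoms, with a phenyl ring on C3. C5 is a terminal methylene carbon, double-bonded to C1. C1 is bonded to N2, which carries the formal negative charge. N2 is bonded to N4, which carries the formal positive charge, and N4 is joined to C3 by a triple bond. In both members the two ends of this chain join: C3-C5 forms, and no bond is drawn as broken. C1-C5 drops to a single bond, N2-C1 rises to a double bond, and C3-N4, drawn triple in the reactant, is drawn double in the product. The varied group sits on C1, an atom that neither gains nor loses a neighbour. C1 stands next to C5, one of the two atoms of the new bond. Each product carries no formal charges. It contains a five-membered ring of three carbon atoms and two adjacent nitrogen atoms. In this ring C5 is a methylene carbon between C1 and C3, with the varied group on C1 and the phenyl ring on C3.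

Either member's barrier starts from the reactant at its lowest located minimum; the barriers are given in electronic energy, all of them at B3LYP-D3(BJ)/def2-SVP; the energies in both media rest on the geometries optimised in the gas phase; two barriers that lie 1.0 kcal/mol or less apart count as too close to call.

For the difluoromethyl member the barrier in the gas phase is 18.2 kcal/mol, for the 2-furyl member it is 16.3 kcal/mol; the 2-furyl member's is the lower by 1.9 kcal/mol.

In a conductor-like polarizable continuum model of toluene the barrier is 17.9 kcal/mol for the difluoromethyl member and 16.2 kcal/mol for the 2-furyl member, a gap of 1.7 kcal/mol with the 2-furyl member as the lower.

Between the gas phase and the conductor-like model of toluene the two barriers move by -0.3 kcal/mol (the difluoromethyl member) and -0.1 kcal/mol (the 2-furyl member); with its sign, as the 2-furyl member's barrier less the difluoromethyl member's, the gap reads -1.9 kcal/mol and then -1.7 kcal/mol: a move of 0.2 kcal/mol.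

Across 86 counted pairs of 59 reactions in this class, the same change of medium moves a barrier by 0.3 kcal/mol in the median and a pair's gap by 0.2 kcal/mol, sizes without sign; eight of ten gaps move by 0.4 kcal/mol or less; where the gap is called in the gas phase, in 41 pairs, the order holds in the conductor-like model of toluene in 32, turns in none and is too close to call in 9; this pair is one of those counted.

Should a further pair of this class come up, take the gap in the gas phase as the estimate of the gap in the conductor-like model of toluene, usually to within 0.4 kcal/mol; against a gap's 0.2 kcal/mol, a barrier's own median move is 0.3 kcal/mol: more, but not twice as much; what is counted is what the change of medium does to a pair's gap, not the error of the continuum model.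

For this pair the gap's move is 0.2 kcal/mol: within the 0.4 kcal/mol that covers eight cases of ten; and the order stands: the lower barrier is the 2-furyl member's in the gas phase and in the conductor-like model of toluene.

How often such an estimate holds was counted on some computed cases of the class; for further cases it may hold less often.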